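Let us start with the bonds in `C[C:5]#[N+:3][CH-:10][C:2](Oc1ccccc1)=[C:1](C)[CH3:8]>>C/[CH:5]=[N:3]/[CH:10]=[C:2](/Oc1ccccc1)[C:1](C)=[CH2:8]`: H8-C8 has to break and H8-C5 has to form. The step drawn here, read from left to right, is a [1,6] shift of hydrogen from a methyl group, cis to the dipole on the far carbon of the vinyl group, to the nitrile carbon of a C-vinyl nitrile ylide, giving a 2-azatriene.

We count along the chain that the hydrogen has to span: C8, C1, C2, C10, N3, C5, six atoms. H8 starts on a methyl carbon, C8, attached to C1, and it ends on C5, which already bears a methyl group. Around that transfer the drawn skeleton rewrites itself. C8-C1 rises to a double bond, C1-C2 drops to a single bond, C2-C10 rises to a double bond, and N3-C5 drops from a triple to a double bond. The formal positive charge on N3 and the formal negative charge on C10 are gone in the drawn product. The phenoxy group stays on C2, and the other methyl group stays on C1.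

Three questions stand on the board. How high is the barrier to carrying H8 across? What reaction energy belongs to the step? And how far do those numbers differ from level to level?

We work with one set of structures: the saddle point and the minima on both sides are optimised at B3LYP-D3(BJ)/def2-SVP, and every other level here is a single point on those structures. The setting, unless another is named: electronic energy, B3LYP-D3(BJ)/def2-SVP, the gas phase, with a barrier measured from the reactant at its lowest located minimum.

For H8 passing from C8 to C5, the calculation finds a 13.4 kcal/mol barrier at B3LYP-D3(BJ)/def2-SVP in the gas phase, in electronic energy, above the reactant at its lowest located minimum. The step as a whole comes out at a -21.5 kcal/mol reaction energy at B3LYP-D3(BJ)/def2-SVP in the gas phase, in electronic energy, between the reactant and the product, each at its lowest located minimum.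

These two values are our reference. Now we keep the structures and turn to B3LYP/6-31G(d). The single point there yields a 14.2 kcal/mol barrier at B3LYP/6-31G(d)//B3LYP-D3(BJ)/def2-SVP in the gas phase, in electronic energy, above the reactant at its lowest located minimum. For the reaction energy we write down a -23.6 kcal/mol reaction energy at B3LYP/6-31G(d)//B3LYP-D3(BJ)/def2-SVP in the gas phase, in electronic energy, between the reactant and the product, each at its lowest located minimum. What is the shift against the geometry's own level? From B3LYP-D3(BJ)/def2-SVP to B3LYP/6-31G(d)//B3LYP-D3(BJ)/def2-SVP the barrier, counted from the reactant at its lowest located minimum, moves by 0.8 kcal/mol: the two values count as about the same; both barriers are in electronic energy in the gas phase.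

The remaining single point on the board yields a 14.4 kcal/mol barrier at ωB97X-D/6-311+G(d,p)//B3LYP-D3(BJ)/def2-SVP in the gas phase, in electronic energy, above the reactant at its lowest located minimum. The reaction energy stands as a -24.4 kcal/mol reaction energy at ωB97X-D/6-311+G(d,p)//B3LYP-D3(BJ)/def2-SVP in the gas phase, in electronic energy, between the reactant and the product, each at its lowest located minimum. And the shift against the geometry's own level? From B3LYP-D3(BJ)/def2-SVP to ωB97X-D/6-311+G(d,p)//B3LYP-D3(BJ)/def2-SVP the barrier, counted from the reactant at its lowest located minimum, moves by 1.0 kcal/mol: the two values count as about the same; both barriers are in electronic energy in the gas phase.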